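`CC(C)(C)[C:4]1([N+:2](=[O:8])[O-:7])CC[CH2:6]1>>CC(C)(C)[C:4]1=[CH:6]CC1.[N:2](=[O:8])[OH:7]`

`Fc1c(F)c(F)c([C:4]2([N+:2](=[O:8])[O-:7])CC[CH2:6]2)c(F)c1F>>[O:8]=[N:2][OH:7].Fc1c(F)c(F)c([C:4]2=[CH:6]CC2)c(F)c1F`

The two reactions drawn here belong to one class: read from left to right, each is a five-centre loss of nitrous acid from a nitroalkane.

The single change between the two structures is the group on C4: a tert-butyl group in the tert-butyl member, a pentafluorophenyl group in the pentafluorophenyl member. The tert-butyl group is joined to C4 through its quaternary carbon, which bears three methyl groups. The pentafluorophenyl group is joined to C4 through the one carbon of its benzene ring that carries no fluorine; each of the other five ring carbons bears one fluorine atom. The rest of the two reactants is identical. Each is built on a cyclobutane ring of four carbons. C4 bears the varied group and a nitro group, and its ring neighbour C6, a methylene carbon, bears the hydrogen H6. Within the nitro group, N2 is bonded to C4 and to the oxygens O7 and O8; as drawn, N2 has a positive formal charge and O7 a negative one. In both reactions H6-C6 breaks, C4-N2 breaks, H6-O7 forms, and C6-C4 rises to a double bond. The varied group therefore stands directly on a reacting atom, and its own bond to C4 is drawn intact on both sides. The products of each reaction are nitrous acid, made up of N2, O7, O8 and H6, and a cyclobutene that keeps the varied group on C4.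

The two barriers have the same kind of zero: the reactant at its lowest located minimum; electronic energy and the gas phase apply to every barrier here; each structure is the one optimised at B3LYP-D3(BJ)/def2-SVP, whatever the level of its energy; no lower barrier is named where the two lie within 1.0 kcal/mol. At B3LYP-D3(BJ)/def2-SVP, the tert-butyl member has a barrier of 44.4 kcal/mol and the pentafluorophenyl member one of 42.0 kcal/mol; the pentafluorophenyl member's is the lower by 2.4 kcal/mol. The tert-butyl member comes to a barrier of 41.9 kcal/mol at B3LYP-D3(BJ)/def2-TZVP, the pentafluorophenyl member to one of 39.5 kcal/mol; the pentafluorophenyl member's is the lower by 2.4 kcal/mol. Going from B3LYP-D3(BJ)/def2-SVP to B3LYP-D3(BJ)/def2-TZVP, the barrier of the tert-butyl member moves by -2.5 kcal/mol, that of the pentafluorophenyl member by -2.5 kcal/mol: taken as the pentafluorophenyl member's barrier less the tert-butyl member's, the gap is -2.4 kcal/mol before the change and after, the same to the tenth. Over 88 counted pairs, made of 93 reactions of this class, the sizes of the moves have these medians: 1.6 kcal/mol for a barrier, 0.4 kcal/mol for a gap; for eight of ten gaps the move is 0.6 kcal/mol or less; of the 46 pairs with a called gap at B3LYP-D3(BJ)/def2-SVP the order is the same at B3LYP-D3(BJ)/def2-TZVP for 40, the other way round for none and too close to call for 6; this pair is among those counted. With a further pair of the class in view, take the gap at B3LYP-D3(BJ)/def2-SVP as the estimate of the gap at B3LYP-D3(BJ)/def2-TZVP, usually to within 0.6 kcal/mol; a single barrier is another matter: its median move, 1.6 kcal/mol, is at least twice the gap's, 0.4 kcal/mol; the 0.6 kcal/mol comes from the spread of the gaps' moves and says nothing of the error of either level. With 0.0 kcal/mol, the move of this pair's gap lies within the allowance of 0.6 kcal/mol; and the order stands: the lower barrier is the pentafluorophenyl member's at B3LYP-D3(BJ)/def2-SVP and at B3LYP-D3(BJ)/def2-TZVP.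

How often such an estimate holds was counted on some computed cases of the class; for further cases it may hold less often.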